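The bonds to be made and broken are named by the atom labels in this reaction: `O=[N+]([O-])c1ccc([C:2](=[O:9])[N-:6][N+:7]#[C:4]c2ccccc2)cc1>>O=[N+]([O-])c1ccc(-[c:2]2[o:9][c:4](-c3ccccc3)[n:7][n:6]2)cc1`. The step drawn here, read from left to right, is a ring closure of an N-acyl nitrile imine to a 1,3,4-oxadiazole.

C4-O9 is the one new bond, and no bond breaks outright; the other three changes on the drawing are changes of bond order, at N6-C2, C4-N7 and C2-O9. The reactant is a neutral molecule drawn with a negative formal charge on N6 right beside a positive formal charge on N7. Read along its chain, it starts at a benzene ring that has a nitro group para to C2. C2 is a carbonyl carbon, doubly bonded to O9 and singly bonded to N6. N6 is singly bonded to N7, N7 is triply bonded to C4, and C4 carries an unsubstituted phenyl ring. The nitro group has its own pair of formal charges and stands unchanged on both sides of the arrow. O9 and C4 are the two ends of the chain, so joining them closes a ring. The two benzene rings carry no bond change of their own.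

In the same step that C4-O9 forms, C2-O9 drops to a single bond, N6-C2 rises to a double bond, and C4-N7 goes from a triple bond to a double bond. The product holds a new five-membered ring with two nitrogens and one oxygen. In that ring C2 bears the nitrophenyl group and C4 bears the phenyl group, and the formal charges on N6 and N7 are gone.

Both barriers are electronic energies in the gas phase, counted from the reactant at its lowest located minimum, on geometries from B3LYP-D3(BJ)/def2-SVP. This step's barrier is 8.0 kcal/mol at B3LYP/def2-SVP and 6.8 kcal/mol at B3LYP-D3(BJ)/def2-SVP: it moves by -1.2 kcal/mol. That move has a median of -1.2 kcal/mol in its class (44 steps computed alike) and runs from -1.3 kcal/mol to -0.9 kcal/mol in eight of ten: this step lies inside that span. A next step of this class computed alike: its barrier at B3LYP/def2-SVP plus the class's median, give or take 0.3 kcal/mol, is what to expect at B3LYP-D3(BJ)/def2-SVP: it held in eight of ten or more of these steps. For this step too the sum came within the allowance: 6.8 kcal/mol, 0.0 kcal/mol from its barrier at B3LYP-D3(BJ)/def2-SVP.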